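Let us look at what sits on the reacting atoms in `[CH:4]#[N+:7][CH2-:8].C[C:2](C1OCCO1)=[CH2:6]>>C[C@@:2]1(C2OCCO2)[CH2:8][N:7]=[CH:4][CH2:6]1`. On the alkene `[CH2:6]=[C:2](C)C1OCCO1`, C2 carries a methyl group and a dioxolane ring, and C6 is a bare methylene end. On the other molecule `[CH:4]#[N+:7][CH2-:8]`, C4 bears one hydrogen and is triply bonded to N7, while C8 is a methylene end with a formal negative charge beside the positive N7.

The step drawn here, read from left to right, is a 1,3-dipolar cycloaddition of a nitrile ylide to an alkene.

Two bonds form, C4-C6 and C8-C2. We can trace C8 to the carbon with the two groups and C4 to the methylene end. The drawn product `C[C@:2]1(C2OCCO2)[CH2:6][CH:4]=[N:7][CH2:8]1` holds a five-membered ring with a carbon-nitrogen double bond. In the product, C2 has four carbon neighbours.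

Before any energies, what can we make of this from the structures alone? The forecaster reasoned that a dipole of this reactive kind would keep the barrier down. It reasoned that the two groups on C2 would give the double bond no electronic activation. The forecaster argued that a new bond at a carbon becoming quaternary should cost something extra. Both effects would push the barrier up again. For the far end of the path, the forecaster reasoned that two strong sigma bonds would replace two pi bonds and that the dipole would lose its charge separation. A strongly negative reaction energy should result.

Now we need energies on the board. Here the level is ωB97M-V/def2-TZVP//B3LYP-D3(BJ)/def2-SVP in the gas phase, energies are told in electronic energy and a barrier is measured from the separated molecules, save where something else is named. The calculation gives a barrier of 7.3 kcal/mol in electronic energy above the separated molecules at ωB97M-V/def2-TZVP//B3LYP-D3(BJ)/def2-SVP in the gas phase. On the height of this climb, the blind forecast of 11.0 kcal/mol for the barrier in electronic energy above the separated molecules at ωB97M-V/def2-TZVP//B3LYP-D3(BJ)/def2-SVP in the gas phase was 3.7 kcal/mol too high.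

Next we leave the structures exactly where they are and change the way the energy is evaluated. One set of structures, the saddle point and the minima on both sides as optimised at B3LYP-D3(BJ)/def2-SVP, gives a barrier in electronic energy above the separated molecules in the gas phase of 4.2 kcal/mol at B3LYP-D3(BJ)/def2-SVP, 7.4 kcal/mol at M06-2X/def2-TZVP, 3.2 kcal/mol at PBE0-D3(BJ)/def2-SVP, 5.1 kcal/mol at PBE0-D3(BJ)/def2-TZVP and 7.3 kcal/mol at ωB97M-V/def2-TZVP. Taking the geometry's own level as our reference, from B3LYP-D3(BJ)/def2-SVP to M06-2X/def2-TZVP//B3LYP-D3(BJ)/def2-SVP the barrier, counted from the separated molecules, rises by 3.2 kcal/mol; both barriers are in electronic energy in the gas phase. Next on the board, from B3LYP-D3(BJ)/def2-SVP to PBE0-D3(BJ)/def2-SVP//B3LYP-D3(BJ)/def2-SVP the barrier, counted from the separated molecules, moves by 1.0 kcal/mol: the two values count as about the same; both barriers are in electronic energy in the gas phase. Beside that we write that from B3LYP-D3(BJ)/def2-SVP to PBE0-D3(BJ)/def2-TZVP//B3LYP-D3(BJ)/def2-SVP the barrier, counted from the separated molecules, moves by 0.9 kcal/mol: the two values count as about the same; both barriers are in electronic energy in the gas phase.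

Now we turn to where the step leads. The path has a reaction energy of -72.9 kcal/mol in electronic energy between the minima at the two ends of the path at ωB97M-V/def2-TZVP//B3LYP-D3(BJ)/def2-SVP in the gas phase. We also write down a reaction energy of -64.9 kcal/mol in electronic energy between the minima at the two ends of the path at B3LYP-D3(BJ)/def2-SVP in the gas phase. The step has a reaction energy of -77.6 kcal/mol in electronic energy between the separate, relaxed molecules of the two sides at ωB97M-V/def2-TZVP//B3LYP-D3(BJ)/def2-SVP in the gas phase. The blind forecast of -55.0 kcal/mol for the reaction energy in electronic energy between the separate, relaxed molecules of the two sides at ωB97M-V/def2-TZVP//B3LYP-D3(BJ)/def2-SVP in the gas phase was 22.6 kcal/mol too high.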